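In `CCC[C:6]#[N+:1][S-:8].C/[CH:5]=[CH:3]\C=O>>CCC[C:6]1=[N:1][S:8][C@@H:5](C)[C@H:3]1C=O` two new bonds have to be made, C6-C3 and S8-C5. Neither of the two existing bonds involved breaks: C6-N1 drops to a double bond, and C3-C5 drops to a single bond. The three-atom partner `CCC[C:6]#[N+:1][S-:8]` is a chain of C6, N1 and S8, with a propyl group on C6. As drawn, C6 is triply bonded to N1, N1 bears a formal positive charge, and S8 is the terminal atom, with a formal negative charge. The other partner, `C/[CH:5]=[CH:3]\C=O`, offers the double bond C3-C5. C5 bears a methyl group and C3 bears a formyl group, and the two groups stand cis across that double bond as drawn. Each of these carbons also carries one hydrogen. Both ends of the chain find a partner: C6 bonds to C3, the carbon with the formyl group, and S8 bonds to C5, the carbon with the methyl group. Nitrogen takes no new bond; N1 stays between C6 and S8. Joining the ends closes a five-membered ring, `CCC[C:6]1=[N:1][S:8][C@@H:5](C)[C@H:3]1C=O`, whose atoms run C6, N1, S8, C5, C3 and back to C6. In that product C6 keeps the propyl group and holds a double bond to N1 and a single bond to C3. S8 is now a ring atom with two single bonds, one to N1 and one to C5, and the drawn product bears no formal charge. C3 and C5 are stereocentres in the product, with the formyl group on C3 and the methyl group on C5. The carbon-oxygen double bond of the formyl group is drawn the same on both sides of the arrow. Both new bonds belong to the same step, and in the transition state of that step the carbonyl of the formyl group lies s-trans to the reacting C3-C5 double bond.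

Energies are electronic, at B3LYP-D3(BJ)/def2-SVP; the barrier is counted from the complex of the two partners; each number in a solvent rests on single points at the gas-phase geometries and is set against the gas phase; 0.5 kcal/mol or less counts as about the same. The calculation gives a barrier of 10.9 kcal/mol in the gas phase. In acetonitrile the conductor-like model raises the barrier by 1.1 kcal/mol and SMD raises it by 1.2 kcal/mol. In toluene the conductor-like model raises the barrier by 0.6 kcal/mol and SMD raises it by 0.9 kcal/mol. Between the two solvents in the conductor-like model the barrier differs by 0.5 kcal/mol, which counts as about the same. Charges are IAO charges. The labelled atoms are C6, N1, S8, C3 and C5 as drawn; at them C6-C3 and S8-C5 form, C6-N1 drops to a double bond and C3-C5 drops to a single bond. The labelled atoms bear about as much charge, whatever its sign, at the transition state as at the reactant end of the path. Of every 100 steps computed alike whose labelled atoms bear about as much charge, signs aside, at the transition state, acetonitrile in the conductor-like model lowers the barrier in 51, leaves it about the same in 33 and raises it in 16: this step is one of the 16 with the higher barrier; in SMD acetonitrile raises this step's barrier.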